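`C/[N:8]=[O+:6]/[CH2-:4].O=[CH:7][CH3:1]`

Let us draw the ring of atoms in which the bonds change: C4, O6, N8, C7 and C1, five reacting atoms closed into a ring at the saddle point. On one side of the board we have `C/[N:8]=[O+:6]/[CH2-:4]`, with a formal negative charge on the methylene carbon C4, a formal positive charge on O6, and N8 carrying a methyl group. On the other side we have acetaldehyde, `O=[CH:7][CH3:1]`, where the methyl carbon C1 is bonded to the carbonyl carbon C7. The product is `C[N:8]([O:6][CH2:4][CH3:1])[CH:7]=O`.

We read the changes off the drawings. C4-C1 forms, and the methyl group ends up on the methylene carbon as an ethyl group on O6. N8-C7 forms, which puts the formyl group on nitrogen. C1-C7 breaks, so the aldehyde gives up its methyl group to one end of the three-atom unit and its carbonyl carbon to the other. The whole step is `C/[N:8]=[O+:6]/[CH2-:4].O=[CH:7][CH3:1]>>C[N:8]([O:6][CH2:4][CH3:1])[CH:7]=O`.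

Now we need an energy, and with it a convention: barriers are counted from the separated molecules; unless something else is named they are given in electronic energy, in the gas phase, at B3LYP-D3(BJ)/def2-SVP. The saddle point and the minima on both sides were optimised there, and every other level is a single point on those geometries.

What is open? How far does the barrier move when we change the level and keep the geometries? Which way does it go in each case?

We take the shifts one level after another. Staying with the same basis set, set against B3LYP-D3(BJ)/def2-SVP, B3LYP/def2-SVP//B3LYP-D3(BJ)/def2-SVP raises the barrier, counted from the separated molecules, by 5.7 kcal/mol, both in electronic energy in the gas phase. Going on, set against B3LYP-D3(BJ)/def2-SVP, M06-2X/def2-TZVP//B3LYP-D3(BJ)/def2-SVP moves the barrier, counted from the separated molecules, by 0.6 kcal/mol, which counts as about the same, both in electronic energy in the gas phase. And for the remaining level, set against B3LYP-D3(BJ)/def2-SVP, ωB97M-V/def2-TZVP//B3LYP-D3(BJ)/def2-SVP moves the barrier, counted from the separated molecules, by 0.7 kcal/mol, which counts as about the same, both in electronic energy in the gas phase.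

With the shifts on the board, we write the barriers themselves beside them: on the geometries optimised at B3LYP-D3(BJ)/def2-SVP, the saddle point's and those of the minima on both sides, the barrier in electronic energy above the separated molecules in the gas phase comes to 25.5 kcal/mol at B3LYP-D3(BJ)/def2-SVP, 31.3 kcal/mol at B3LYP/def2-SVP, 25.0 kcal/mol at M06-2X/def2-TZVP and 26.2 kcal/mol at ωB97M-V/def2-TZVP.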